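`CCC(=O)[C@:3](C)([CH2:8][CH:5]=[CH2:2])[CH:7]=[CH2:1]>>CCC(=O)/[C:3](C)=[CH:7]\[CH2:1][CH2:2][CH:5]=[CH2:8]`

`C[C@@:3](c1ccccn1)([CH2:8][CH:5]=[CH2:2])[CH:7]=[CH2:1]>>C/[C:3](c1ccccn1)=[CH:7]/[CH2:1][CH2:2][CH:5]=[CH2:8]`

The two reactions shown share their class: either one, taken from left to right as drawn, is a Cope rearrangement.

The propanoyl member and the 2-pyridyl member share one reacting skeleton. On the left-hand side of each, C3 is a quaternary carbon bearing a methyl group, an allyl group with the atoms C8, C5 and C2, and a vinyl group with the atoms C7 and C1. On the right-hand side of each stands an open chain: C3 is double-bonded to C7, and C1, C2 and C5 lead on to the terminal methylene carbon C8. C2-C1 forms. C8-C3 breaks. C5-C8 rises to a double bond, and C3-C7 rises to a double bond. C2-C5 drops to a single bond, and C7-C1 drops to a single bond. The one changed group is the remaining substituent on C3: a propanoyl group in the propanoyl member, attached through its carbonyl carbon, and a 2-pyridyl group in the 2-pyridyl member, attached through the ring carbon next to nitrogen. On both sides of both reactions this group sits directly on C3, an atom whose bonds change. On the left-hand side C3 is a saturated carbon, and on the right-hand side it is a double-bonded one.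

The four reaction energies are electronic energies, computed for the gas phase; which member has the lower, that is the more negative, reaction energy is said only for differences above 1.0 kcal/mol; the same structures, those optimised at B3LYP-D3(BJ)/def2-SVP, are used at both levels; both reaction energies are defined alike: the difference between the reactant and the product, each at its lowest located minimum, with the left-hand side subtracted.

At B3LYP/def2-SVP the reaction energy of the propanoyl member is -4.9 kcal/mol and that of the 2-pyridyl member -7.5 kcal/mol; the difference comes to 2.6 kcal/mol, and the lower value belongs to the 2-pyridyl member.

Taken at B3LYP-D3(BJ)/def2-SVP, the reaction energy is -4.6 kcal/mol in the propanoyl member's case and -4.5 kcal/mol in the 2-pyridyl member's, 0.1 kcal/mol from each other: no lower member is named.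

On paper, the 2-pyridyl member's reaction forwards and the propanoyl member's backwards add up to an exchange, whose energy is the 2-pyridyl member's reaction energy less the propanoyl member's.

The propanoyl member's reaction energy shifts by +0.3 kcal/mol between B3LYP/def2-SVP and B3LYP-D3(BJ)/def2-SVP; the 2-pyridyl member's shifts by +3.0 kcal/mol; the difference was -2.6 kcal/mol and becomes +0.1 kcal/mol: a change of 2.7 kcal/mol.

From 192 reactions of this class 249 pairs were formed and counted: signs aside, the median is 1.2 kcal/mol for a reaction energy's shift and 0.9 kcal/mol for a difference's change, and 1.7 kcal/mol bounds the change in eight pairs out of ten; of 201 pairs with a lower member at B3LYP/def2-SVP, that member is still the lower at B3LYP-D3(BJ)/def2-SVP in 160, the other one in 2, and the call is too close in 39; that count includes this pair.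

For one more pair from the class, carry the difference at B3LYP/def2-SVP over unchanged; eight times out of ten the difference at B3LYP-D3(BJ)/def2-SVP lies within 1.7 kcal/mol of that; the lower member stays the lower in 160 of 201 pairs that can be ranked; the 0.9 kcal/mol of a difference compares with 1.2 kcal/mol for a reaction energy on its own: larger, though not double; the 1.7 kcal/mol reflects how the differences scatter, not how accurate either level is.

Held against that rule, this pair's difference changes by 2.7 kcal/mol, outside the rule's 1.7 kcal/mol; and a ranking is possible at B3LYP/def2-SVP (the 2-pyridyl member lower) but not at B3LYP-D3(BJ)/def2-SVP.

How often such an estimate holds was counted on some computed cases of the class; for further cases it may hold less often.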